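The bonds to be made and broken can be read off the labelled reaction `[C@@H]([C@H](CC)C)(C)/[CH:5]=[N:7]/c1ccc(cc1)F.C1CC[C@@H]([C:11](=O)[OH:10])[N:8]1/[CH:4]=[CH:3]\C>>[N+:8]1(/[C@H]([C:11]([O-:10])=O)CCC1)=[CH:4]\[C@H:3](C)[C@H:5]([NH:7]c1ccc(cc1)F)[C@@H](C)[C@@H](C)CC`. C5-C3 forms, N7-H10 forms, and H10-O10 breaks. As drawn, the step is an addition of a proline enamine to an imine.

In the substrate, C5 is the imine carbon and bears a branched alkyl chain with two stereocentres, while N7 bears a para-fluorophenyl ring. In the propanal proline enamine, C3 bears a methyl group and is double-bonded to C4, and C4 is bonded to N8. The proline part is a five-membered ring. H10 sits on O10 of the carboxylic acid group, and the carbon of that group, C11, is attached to the ring carbon next to N8.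

The drawn product demands further changes. C4-C3 becomes a single bond, N8-C4 becomes a double bond, and C5-N7 becomes single. N8 carries a formal positive charge there, and O10 a formal negative one.

What does the geometry of the saddle point look like? How far apart are C5 and C3, and where does H10 stand between O10 and N7? The reactant has H10-O10 measuring 0.99 Å at the reactant end. The saddle point has lengths of 2.28 Å for C5-C3 and 1.05 Å for N7-H10 and 1.64 Å for H10-O10 at the transition state. The product has a C5-C3 distance of 1.59 Å at the path's product end and an N7-H10 distance of 1.02 Å at the end of the path.

What do the electrons do at the saddle point? In what comes next, GFN2-xTB provided the bond orders, of Wiberg's kind. For the three bonds drawn as made or broken, the transition state has a bond order of 0.29 for C5-C3 at the transition state, a bond order of 0.80 for N7-H10 and a bond order of 0.09 for H10-O10. Around C4, the computation returns a bond order of 1.45 for C4-C3 and a bond order of 1.37 for N8-C4. The imine bond of the substrate shows a bond order of 1.42 for C5-N7. The acid group shows a bond order of 1.42 for O10-C11.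

How large is the barrier, and where does the step end? For the energies, gas-phase electronic energy is meant, measured from the separated molecules, if nothing else is said. The source of the structures and energies is OrbMol v2, a neural network potential. The calculation yields a barrier of 5.1 kcal/mol. For the two sides of the step, the computed result is a -9.9 kcal/mol reaction energy, between the isolated, relaxed molecules of the two sides. The barrier comes from a single starting conformer. The potential approximates ωB97M-V/def2-TZVPD. The energy of the saddle point was lowered by three tenths of a kcal/mol, a shift fitted to DFT on steps of this kind.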